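The reacting atoms of the first molecule, `c1ccc([N+:6](=[CH2:7])[O-:5])cc1`, are O5, N6 and C7: a phenyl group sits on N6, which bears the formal positive charge, O5 bears the formal negative charge, and C7 is a methylene end. In the second molecule, `CO[C:3]#[C:8]C`, the reacting atoms are the two ends of the triple bond C3-C8, with a methoxy group on C3 and a methyl group on C8. The step as drawn is `c1ccc([N+:6](=[CH2:7])[O-:5])cc1.CO[C:3]#[C:8]C>>CO[C:3]1=[C:8](C)[O:5][N:6](c2ccccc2)[CH2:7]1`. The step drawn here, read from left to right, is a 1,3-dipolar cycloaddition of a nitrone to an alkyne.

Two bonds form, C7-C3 and O5-C8. C7-N6 drops to a single bond, and C3-C8, drawn triple on the left, stands double in the product. The product has a ring of five atoms, with the methoxy group still on C3, the methyl group on C8 and the phenyl group on N6.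

The saddle point and the minima on both sides were optimised at B3LYP-D3(BJ)/def2-SVP in the gas phase, and every other level named below is a single point on those geometries. At the saddle point the reacting atoms form a ring of five atoms. What height does the barrier have at each level? What reaction energy does each level give? By how much, and in which direction, does each barrier differ from the value at the geometry's own level?

One convention comes first: what follows is electronic energy at B3LYP-D3(BJ)/def2-SVP in the gas phase, with each barrier counted from the separated molecules, wherever nothing else is named. Begin with the barrier. Level after level on the same structures (the saddle point and the minima on both sides, from B3LYP-D3(BJ)/def2-SVP), the barrier in electronic energy above the separated molecules in the gas phase reads 5.3 kcal/mol at B3LYP-D3(BJ)/def2-SVP, 11.2 kcal/mol at B3LYP/6-31G(d), 7.8 kcal/mol at M06-2X/6-31G(d), 11.7 kcal/mol at M06-2X/def2-TZVP, 4.6 kcal/mol at PBE0-D3(BJ)/def2-SVP and 8.8 kcal/mol at ωB97X-D/def2-SVP.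

Now the reaction energies, in the same order of levels. The step carries a reaction energy of -58.0 kcal/mol in electronic energy between the separate, relaxed molecules of the two sides at B3LYP-D3(BJ)/def2-SVP in the gas phase. Next comes a reaction energy of -52.2 kcal/mol in electronic energy between the separate, relaxed molecules of the two sides at B3LYP/6-31G(d)//B3LYP-D3(BJ)/def2-SVP in the gas phase, and then a reaction energy of -61.9 kcal/mol in electronic energy between the separate, relaxed molecules of the two sides at M06-2X/6-31G(d)//B3LYP-D3(BJ)/def2-SVP in the gas phase. The sequence continues with a reaction energy of -55.0 kcal/mol in electronic energy between the separate, relaxed molecules of the two sides at M06-2X/def2-TZVP//B3LYP-D3(BJ)/def2-SVP in the gas phase. Two further values close it, a reaction energy of -65.3 kcal/mol in electronic energy between the separate, relaxed molecules of the two sides at PBE0-D3(BJ)/def2-SVP//B3LYP-D3(BJ)/def2-SVP in the gas phase and a reaction energy of -63.1 kcal/mol in electronic energy between the separate, relaxed molecules of the two sides at ωB97X-D/def2-SVP//B3LYP-D3(BJ)/def2-SVP in the gas phase.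

The barriers return for the comparison with the geometry's own level, again in the same order. To begin, with B3LYP-D3(BJ)/def2-SVP as the reference, B3LYP/6-31G(d)//B3LYP-D3(BJ)/def2-SVP gives a barrier, counted from the separated molecules, that is 5.9 kcal/mol higher, in electronic energy in the gas phase. One place along, with B3LYP-D3(BJ)/def2-SVP as the reference, M06-2X/6-31G(d)//B3LYP-D3(BJ)/def2-SVP gives a barrier, counted from the separated molecules, that is 2.5 kcal/mol higher, in electronic energy in the gas phase. Then, with B3LYP-D3(BJ)/def2-SVP as the reference, M06-2X/def2-TZVP//B3LYP-D3(BJ)/def2-SVP gives a barrier, counted from the separated molecules, that is 6.4 kcal/mol higher, in electronic energy in the gas phase. For the next case, with B3LYP-D3(BJ)/def2-SVP as the reference, PBE0-D3(BJ)/def2-SVP//B3LYP-D3(BJ)/def2-SVP moves the barrier, counted from the separated molecules, by no more than 0.7 kcal/mol, in electronic energy in the gas phase: the two values count as about the same. Finally, with B3LYP-D3(BJ)/def2-SVP as the reference, ωB97X-D/def2-SVP//B3LYP-D3(BJ)/def2-SVP gives a barrier, counted from the separated molecules, that is 3.5 kcal/mol higher, in electronic energy in the gas phase.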